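In `C[CH:7]([CH3:4])[N:6](C)C` the nitrogen N6 carries two methyl groups and is bonded to C7, a carbon with two methyl groups of its own. One of these is C4, and H4 is one of its hydrogens. In `N[CH:1]=[O:8]` the carbon C1 holds a hydrogen and an amino group and is double-bonded to O8.

What has to change between these two molecules? C7-N6 breaks and C4-H4 breaks, while N6-C1 forms and H4-O8 forms. C1-O8 drops to a single bond and C7-C4 rises to a double bond. The products are `[CH2:4]=[CH:7]C` and `C[N:6](C)[CH:1](N)[OH:8]`, in which C1 holds the amino group, N6 and O8, and O8 carries the former H4.

Which atoms take part at the saddle point? There the reacting atoms form a ring of six atoms: N6, C7, C4, H4, O8 and C1.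

On which geometries do the energies rest? The saddle point and the minima on both sides were optimised at B3LYP-D3(BJ)/def2-SVP, and every other level is a single point on those geometries. How high is the barrier at each level, and how far does the number differ from level to level? How large is the reaction energy at each? The level is B3LYP-D3(BJ)/def2-SVP in the gas phase and the energies are given in electronic energy, unless something else is named; a barrier is counted from the separated molecules.

What does the dispersion term do to the barrier? At B3LYP-D3(BJ)/def2-SVP, in electronic energy, the D3(BJ) dispersion term lowers the barrier, counted from the separated molecules, by 7.7 kcal/mol.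

What do the two remaining levels do to it? In electronic energy in the gas phase, the change from B3LYP-D3(BJ)/def2-SVP to M06-2X/def2-TZVP//B3LYP-D3(BJ)/def2-SVP raises the barrier, counted from the separated molecules, by 1.3 kcal/mol. For the last level, in electronic energy in the gas phase, the change from B3LYP-D3(BJ)/def2-SVP to ωB97M-V/def2-TZVP//B3LYP-D3(BJ)/def2-SVP raises the barrier, counted from the separated molecules, by 3.2 kcal/mol.

How high, then, is the barrier itself? With the saddle point and the minima on both sides kept as optimised at B3LYP-D3(BJ)/def2-SVP, the barrier in electronic energy above the separated molecules in the gas phase comes to 52.4 kcal/mol at B3LYP-D3(BJ)/def2-SVP, 60.1 kcal/mol at B3LYP/def2-SVP, 53.7 kcal/mol at M06-2X/def2-TZVP and 55.6 kcal/mol at ωB97M-V/def2-TZVP.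

What separates the two sides of the reaction, once the molecules are apart and relaxed? Level by level, the calculation gives a reaction energy of 22.9 kcal/mol in electronic energy between the separate, relaxed molecules of the two sides at B3LYP-D3(BJ)/def2-SVP in the gas phase, and beside it stands a reaction energy of 21.9 kcal/mol in electronic energy between the separate, relaxed molecules of the two sides at B3LYP/def2-SVP//B3LYP-D3(BJ)/def2-SVP in the gas phase. Then comes a reaction energy of 18.0 kcal/mol in electronic energy between the separate, relaxed molecules of the two sides at M06-2X/def2-TZVP//B3LYP-D3(BJ)/def2-SVP in the gas phase, and last a reaction energy of 19.4 kcal/mol in electronic energy between the separate, relaxed molecules of the two sides at ωB97M-V/def2-TZVP//B3LYP-D3(BJ)/def2-SVP in the gas phase.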